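Look with me at which groups sit on the reacting atoms in this drawing: `[N-:5]=[N+:6]=[O:2].c1ccc(C[C:3]#[CH:4])nc1>>c1ccc(C[c:3]2[n:5][n:6][o:2][cH:4]2)nc1`. The step drawn here, read from left to right, is a 1,3-dipolar cycloaddition of nitrous oxide to an alkyne. What is the left-hand partner? Nitrous oxide, `[N-:5]=[N+:6]=[O:2]`, is a chain of three atoms with N6 between N5 and O2; N5 carries the formal negative charge and N6 the formal positive one. And the other molecule? In `[CH:4]#[C:3]Cc1ccccn1`, C4 is the end of the alkyne and bears a hydrogen. C3, its partner across the triple bond, bears a methylene group, and that methylene links it to a pyridine ring at the carbon next to the ring nitrogen. Which bonds are new? You draw two: O2-C4 forms, and N5-C3 forms. Where does that leave the bonds already drawn on the left? C4-C3, a triple bond there, is a ring bond of `c1ccc(C[c:3]2[cH:4][o:2][n:6][n:5]2)nc1` on the right, and O2-N6 and N6-N5, both drawn double on the left, are ring bonds of that product as well. Every structure stays as optimised in the gas phase; a solvent model changes the energy alone; the barriers told here are electronic energies, all at B3LYP-D3(BJ)/def2-SVP; a barrier is counted from the separated molecules. This step's barrier stands at 24.2 kcal/mol in the gas phase and at 25.0 kcal/mol in a conductor-like polarizable continuum model of toluene: a change of +0.8 kcal/mol. Across the 99 steps counted in this class, the barrier shifts by a median of +1.0 kcal/mol, in eight of ten steps by +0.8 kcal/mol to +1.3 kcal/mol; this step is one of the counted; it lies at the lower edge of that span. Should a further step of the class come up, add 1.0 kcal/mol to its barrier in the gas phase to estimate the one in the conductor-like model of toluene; the margin on that is 0.3 kcal/mol, the span's greatest distance from the median; the margin is as wide as the shift scatters in the class and says nothing of a model's accuracy. Worked through for this step, 24.2 kcal/mol plus 1.0 kcal/mol equals 25.2 kcal/mol, while the conductor-like model of toluene gives 25.0 kcal/mol, a distance of 0.2 kcal/mol, inside the margin; had nothing been added, 0.8 kcal/mol would lie between the two.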